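Question: which bonds change in `O[CH:2]=[CH2:9].C/[CH:5]=[N:3]/N>>C[CH:5]1[N:3](N)[CH:2](O)[CH2:9]1`, and what margin belongs on the barrier of a further step of this class?

Ethenol carries a hydroxyl group on C2, and its other alkene carbon, C9, is a methylene end with two hydrogens. The partner, the hydrazone of acetaldehyde, carries a methyl group and one hydrogen on C5 and an amino group on N3. Sorted by what happens to the bonds, this step stands with steps that start from two molecules, from a public data set, recomputed at one level, in which likewise a carbon-carbon bond forms, a carbon-nitrogen bond forms, a carbon-carbon double bond becomes a single bond and a carbon-nitrogen double bond becomes a single bond. For the class it counts which bonds change and which of them share an atom, nothing else in the molecules; no member has more than 10 non-hydrogen atoms.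

C5-C9 forms between the hydrazone carbon and the methylene end of ethenol. N3-C2 forms between the hydrazone nitrogen and the ethenol carbon that bears the hydroxyl group. In the same step C2-C9 drops to a single bond and C5-N3 drops to a single bond. At the saddle point C2, C9, C5 and N3 form a ring of four atoms. The product is an azetidine, with a new ring of four atoms that runs N3, C2, C9, C5 and closes on N3. In it, C2 bears the hydroxyl group and one hydrogen, C9 is a ring methylene, C5 bears the methyl group and one hydrogen, and N3 bears the amino group.

One level throughout, B3LYP-D3(BJ)/def2-SVP, geometries and harmonic frequencies included; 298.15 K, ideal gases at 1 atm each; in this class two molecules meet at the saddle point; each barrier is taken from the separated molecules. Zero-point energy, thermal enthalpy and entropy all change on the way up; the first two changes, and minus the temperature times the third, make the electronic barrier a free energy of activation. In electronic energy the barrier is 58.9 kcal/mol, in free energy 72.5 kcal/mol: this step's correction comes to +13.6 kcal/mol. By itself the entropy term is +13.4 kcal/mol: two molecules that moved freely are one unit at the saddle point, and that motion is now vibration. Four in five of 82 counted steps of the class show a correction from +12.1 kcal/mol to +14.4 kcal/mol, median +13.4 kcal/mol; this step's correction lies inside that range. The rule to carry over: electronic barrier plus 13.4 kcal/mol gives the barrier in free energy, within 1.3 kcal/mol for at least four in five counted steps. For this step the sum is 72.3 kcal/mol, the computed barrier 72.5 kcal/mol: a gap of 0.2 kcal/mol, inside the margin.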